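In `N[N:4]=[C:5]=O.N[CH:3]=[O:1]>>N[N:4]1[C:5](=O)[O:1][CH:3]1N`, the bonds to be made are N4-C3 and C5-O1, while C3-O1 and N4-C5 each drop to a single bond. The class of this step gathers steps that start from two molecules, drawn from a public data set and recomputed at one level, in each of which, as here, a carbon-nitrogen bond forms, a carbon-oxygen bond forms, a carbon-nitrogen double bond becomes a single bond and a carbon-oxygen double bond becomes a single bond. Of a structure only the changing bonds, and which of them have an atom in common, decide on membership; 9 non-hydrogen atoms is the largest member's size. One reactant is amino isocyanate, in which N4 carries an amino group and is doubly bonded to C5, and C5 is doubly bonded to a terminal oxygen. C5 has no other neighbour and carries no hydrogen. The other reactant is formamide, in which C3 bears one hydrogen and an amino group and is doubly bonded to O1. Each reactant thus brings one double bond between two reacting atoms. The new bonds join these pairs crosswise: the isocyanate nitrogen N4 attaches to the formamide carbon C3, and the isocyanate carbon C5 attaches to the formamide oxygen O1. At the transition state N4, C3, O1 and C5 form a ring of four atoms. The two molecules become one, and every atom of both reactants appears in the product, which is neutral and has no formal charge on any atom as drawn. Its new ring holds four atoms. In it, C3 bears a hydrogen and an amino group, N4 bears an amino group, O1 bears nothing beyond its two ring bonds, and C5 bears a doubly bonded oxygen outside the ring. The two barriers told here count from the separated molecules; in this class two molecules meet at the saddle point; all at B3LYP-D3(BJ)/def2-SVP, geometries and harmonic frequencies too, as ideal gases at 298.15 K and 1 atm each. To reach a free energy of activation the electronic barrier is corrected for zero-point energy, for thermal enthalpy and, through minus the temperature times its change, for entropy. This step's barrier goes from 18.2 kcal/mol in electronic energy to 32.2 kcal/mol in free energy: by +14.0 kcal/mol. +13.3 kcal/mol is the entropy term by itself: where two molecules moved and turned freely, one unit does so at the saddle point, and the rest has become vibration. Among 46 steps of this class the correction runs from +12.8 kcal/mol to +15.1 kcal/mol in four cases of five, with +14.1 kcal/mol as its median; the step told here lies inside that range. Adding 14.1 kcal/mol to the electronic barrier of each of these steps gave the one in free energy to within 1.3 kcal/mol in at least four cases in five: the margin to keep. Here: 18.2 kcal/mol plus 14.1 kcal/mol makes 32.3 kcal/mol, against 32.2 kcal/mol computed: 0.1 kcal/mol apart, inside the margin.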